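What changes between the two sides of the drawn step, atom by atom and bond by bond? On the left stand two molecules. The nitrone `C/[N+:6]([O-:3])=[CH:4]/c1ccccc1Cl` has a methyl group on N6 and an ortho-chlorophenyl group on C4, and N6 bears the formal positive charge while O3 bears the formal negative one. The thiocarbonyl compound `C[C:8](C)=[S:9]` has two methyl groups on C8, with S9 as its terminal atom. On the right stands one molecule, `C[N:6]1[O:3][C:8](C)(C)[S:9][C@@H:4]1c1ccccc1Cl`. As drawn, from left to right, this step is a 1,3-dipolar cycloaddition of a nitrone to a thiocarbonyl group.

Two bonds form. C4-S9 is new on the product side and links the aryl-bearing carbon of the nitrone to the sulfur of its partner. O3-C8 is new as well and links the nitrone oxygen to the carbon that carries the two methyl groups. The double bond C4-N6 drops to a single bond, and the double bond S9-C8 drops to a single bond. The formal charges on N6 and O3 are gone in the product, which is neutral at every atom as drawn. The atoms O3, N6, C4, S9 and C8 make up a ring of five atoms. On the left, the methyl group on N6 and the aryl group on C4 are drawn on opposite sides of the double bond. C8 carries two identical methyl groups and is an achiral centre in the product. C4 becomes a stereocentre there, drawn with one defined configuration.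

For both reaction energies the reactant side's energy is taken off the product side's: a difference between the separate, relaxed molecules of the two sides; in this class two molecules become one; everything here is at B3LYP-D3(BJ)/def2-SVP in the gas phase, the geometries and harmonic frequencies too; each species counts as an ideal gas at 1 atm, 298.15 K; what is called the entropy term is minus the temperature times the change of entropy: plus where entropy is lost, minus where it is gained. For this step the calculation gives a reaction energy of -22.6 kcal/mol in electronic energy and of -5.5 kcal/mol in free energy: its correction is +17.1 kcal/mol. The entropy term alone comes to +15.3 kcal/mol: the product is one molecule where two moved and turned freely, and that motion is now vibration; beside the entropy term stands +1.8 kcal/mol of zero-point energy and thermal enthalpy. For the 30,148 computed steps of whatever class in which two molecules become one, the largest with 28 non-hydrogen atoms, the corrections have their median at +18.1 kcal/mol; +16.0 kcal/mol to +19.8 kcal/mol holds four in five; where no class is known, the rule by the count of molecules serves: add 18.1 kcal/mol to the electronic reaction energy and keep a margin of 2.1 kcal/mol. That margin comes from the classes counted, most of them cycloadditions, and does not hold for every class: many steps that join two molecules add only about 15 kcal/mol. For the 48 steps counted in this class alone the correction has a median of +16.9 kcal/mol and spans +16.1 kcal/mol to +17.4 kcal/mol in four cases of five; the step told here stands inside that range. The reaction energy in free energy of a further step of this class is estimated as its electronic reaction energy plus 16.9 kcal/mol, the margin being 0.8 kcal/mol, that range's farthest reach from its median, which covers at least four in five of the counted steps; such a margin covers the correction alone and says nothing of how accurate either reaction energy is. On this step, by the count of molecules alone, -22.6 kcal/mol plus 18.1 kcal/mol gives -4.5 kcal/mol, which lies 1.0 kcal/mol from the computed -5.5 kcal/mol: inside the count's margin of 2.1 kcal/mol. The class's rule yields -22.6 kcal/mol plus 16.9 kcal/mol, that is -5.7 kcal/mol, and leaves 0.2 kcal/mol to the computed -5.5 kcal/mol: inside the class's margin of 0.8 kcal/mol; here the class's rule comes nearer.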